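The forecaster could see the two drawn structures, the list of bonds that change, and the method that was to be applied. No energy, no distance and no bond order from the calculation was before it.

What do the structures show? The reactant is `C=CC(=C)/[C-:9]=[O+:5]/[C:1](=O)O`. In it C9 carries a formal negative charge and O5 a formal positive one, and O5 links C9 to the carboxyl carbon C1. The other neighbour of C9 is a chain of four carbon atoms with two double bonds. The product is `C=CC(=C)[C:9](=[O:5])[C:1](=O)O`, where no formal charges are left. On the way C1-C9 forms and C1-O5 breaks. The carboxyl group moves from O5 to the atom next door, and C1, O5 and C9 make up a ring of three atoms at the saddle point.

How high should the barrier be? The forecaster reasoned that the carboxyl carbon would migrate readily, since its own carbonyl group could take up electron density in the bridged arrangement. It thought that the unsaturated chain on C9 would stabilise the reactant and add something to the barrier. The forecaster judged that shifts of this kind should be facile.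

Where should the transition state lie? The forecaster expected the step to release a great deal of energy, since two charged centres would become a neutral carbonyl group. A transition state close to the reactant was therefore expected. The forecaster pictured the breaking bond as stretched only moderately, and it thought that the forming bond would still be long.

Now the calculation, beginning with the convention for its energies: the level is ωB97M-V/def2-TZVP//B3LYP-D3(BJ)/def2-SVP in the gas phase and the energies are given in electronic energy, unless something else is named; a barrier is counted from the minimum at the reactant end of the path. For the migration the calculation gives a 14.8 kcal/mol barrier in electronic energy above the minimum at the reactant end of the path at ωB97M-V/def2-TZVP//B3LYP-D3(BJ)/def2-SVP in the gas phase. On the barrier: the blind forecast of 22.0 kcal/mol for the barrier in electronic energy above the minimum at the reactant end of the path at ωB97M-V/def2-TZVP//B3LYP-D3(BJ)/def2-SVP in the gas phase came out 7.2 kcal/mol too high. Across the whole step the calculation gives a -53.0 kcal/mol reaction energy in electronic energy between the minima at the two ends of the path at ωB97M-V/def2-TZVP//B3LYP-D3(BJ)/def2-SVP in the gas phase.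

How long is the new bond at the saddle point? The calculation finds C1-C9 measuring 1.76 Å at the transition state. On this distance: the forecast of 1.95 Å for C1-C9 came out 0.19 Å too long. At the far side of the step the calculation has C1-C9 measuring 1.55 Å at the product end of the path.

How long is the bond that is being given up? The calculation starts with C1-O5 measuring 1.38 Å at the reactant end of the path and then finds C1-O5 measuring 1.50 Å at the transition state. On this distance: the forecast of 1.75 Å for C1-O5 came out 0.25 Å too long.

How far have the bonds come when the top is reached? That question needs bond orders, and the charges are IAO charges and the bond orders are of Wiberg's kind, in the IAO basis, at B3LYP-D3(BJ)/def2-SVP. The calculation gives a bond order of 0.48 for C1-C9 at the transition state and a bond order of 0.66 for C1-O5. The third edge of the ring shows a bond order of 1.46 for C9-O5. Counted as progress, C1-C9 has made 53% of its change in bond order, and C1-O5 has made 31% of its change in bond order. In the calculation C1-C9 is further along than C1-O5 at the transition state, and along the path the bonds change in one stage. For the pair, the two forming and breaking bonds have made 42% of their change in bond order on average at the transition state. On the position of the transition state: the blind forecast that the transition state would be early does not hold: this is a central transition state.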